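Look at the groups on and next to the reacting atoms in this step: `[H]/[N:2]=[C:3](\C)NC(C)(C)[C:8](=O)[CH3:5]>>CC1(C)N[C:3](C)([CH3:5])[NH:2][C:8]1=O`. The class of this step gathers steps that start from one molecule, drawn from a public data set and recomputed alike, in each of which, as here, a carbon-carbon bond forms, a carbon-nitrogen bond forms, a carbon-carbon bond breaks and a carbon-nitrogen double bond becomes a single bond. The sorting looks at the changing bonds and at which of them share an atom, at nothing beyond in the molecule; the members hold up to 10 non-hydrogen atoms.

What do you have at the start? You have one open-chain molecule, and you can read it from end to end. N2 carries one hydrogen and stands in a double bond to C3. C3 bears a methyl group and an amino nitrogen, and this end of the molecule is an amidine. The amino nitrogen carries one hydrogen and is joined to a carbon with two methyl groups, and that carbon is joined to C8. C8 is a ketone carbon: it holds the carbonyl oxygen, and its other substituent is the methyl carbon C5. C3 and C8 are linked in the chain by two atoms, the amino nitrogen and the carbon with two methyl groups.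

Which atoms take part? There are four: N2, C3, C5 and C8. At the saddle point these reacting atoms form a ring of four atoms.

And what becomes of the methyl group on C8? C5-C8 breaks and C3-C5 forms, and that methyl group passes from C8 to C3. N2-C8 is a new bond, and C3-N2 drops to a single bond.

What is new in the product? It has a five-membered ring of three carbons and two nitrogens, closed by N2-C8. C3 now bears two methyl groups and two nitrogens, and C8 is an amide carbonyl carbon, with N2 in place of the methyl group.

Electronic energies in the gas phase, barriers from the minimum at the reactant end of the path; both levels on geometries from B3LYP-D3(BJ)/def2-SVP. From M06-2X/def2-TZVP to ωB97M-V/def2-TZVP this step's barrier goes from 69.3 kcal/mol to 67.2 kcal/mol: by -2.1 kcal/mol. Of its class 101 steps are computed alike: for them that move has a median of +0.7 kcal/mol, and eight of ten lie between -1.2 kcal/mol and +2.2 kcal/mol: this step lies under the lower end of that span. Here the allowance outweighs the class's median move, +0.7 kcal/mol; for a next step computed alike expect the barrier at ωB97M-V/def2-TZVP within 1.9 kcal/mol of its barrier at M06-2X/def2-TZVP plus the class's median: of the steps counted, eight of ten or more bear that out. This step's own barriers, 69.3 kcal/mol at M06-2X/def2-TZVP and 67.2 kcal/mol at ωB97M-V/def2-TZVP, differ by 2.1 kcal/mol; adding the median gives 70.0 kcal/mol and leaves 2.8 kcal/mol: outside the allowance; for this one step adding the median widens the miss. This step belongs to the 101 steps counted.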